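At the reactant end of the path stand two molecules, and each reacting atom carries a label: `CC(C)(C)[CH:6]=[N+:3]=[N-:8].N#CC[C:5]#[CH:9]>>CC(C)(C)[C@@H:6]1[N:3]=[N:8][C:5](CC#N)=[CH:9]1`. The step drawn here, read from left to right, is a 1,3-dipolar cycloaddition of a diazo compound to an alkyne.

The diazo compound holds a chain of three atoms, C6, N3 and N8. C6 carries one hydrogen and a tert-butyl group and is drawn with a double bond to N3. N3 holds the formal positive charge, N8 the formal negative one, and N3-N8 is drawn double. The alkyne has a terminal carbon, C9, with one hydrogen, joined by a triple bond to C5. C5 carries a methylene group, and that methylene group carries the cyano group.

On the right side of the drawing two new bonds stand: C6-C9 and N8-C5. Each end of the three-atom chain is joined to one end of the triple bond, so a ring closes. The ring as drawn has five members: C6, N3, N8, C5 and C9. In it, C6-N3 drops to a single bond and C9-C5 is drawn as a double bond. The tert-butyl group stays on C6, and the side chain with the cyano group stays on C5. What the drawing leaves open is how the path runs between its two ends.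

Unless something else is named, an energy here is an electronic energy at B3LYP-D3(BJ)/def2-SVP in the gas phase, and a barrier is counted from the complex of the two partners. By bond order is meant the Wiberg bond order in the IAO basis. Take the two pairs of atoms of the new bonds, C6 with C9 and N8 with C5. How far apart are they at the opening of the stretch in which the bonds change? Once 2% of the stretch of the path in which the bonds change lies behind, the electronic energy at B3LYP-D3(BJ)/def2-SVP in the gas phase has come to 7.6 kcal/mol above the complex of the two partners; C6-C9 measures 2.62 Å (bond order 0.07), N8-C5 measures 2.66 Å (0.05).

The path then runs over a saddle point, the transition state of this step. Where does it lie? The transition state comes at 31% of the stretch of the path in which the bonds change.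

How high does it stand? The calculation finds a 13.2 kcal/mol barrier above the complex of the two partners, in electronic energy at B3LYP-D3(BJ)/def2-SVP in the gas phase. Beside it stands a 15.4 kcal/mol barrier above the complex of the two partners, in electronic energy at ωB97M-V/def2-TZVP//B3LYP-D3(BJ)/def2-SVP in the gas phase.

How far have the bond changes come at that transition state? Judged by how far the bond changes have come at the transition state, 24% on average (under 40% early, over 60% late), the transition state is early; the per cent of the stretch says where it lies on the way, which is another measure. Along the path the bonds change in one stage.

How long are C6-C9 and N8-C5 close to the far end of the stretch in which the bonds change, and what is the energy there? Once 97% of the stretch of the path in which the bonds change lies behind, the electronic energy at B3LYP-D3(BJ)/def2-SVP in the gas phase has come to 40.5 kcal/mol below the complex of the two partners; C6-C9 measures 1.56 Å (bond order 0.99), N8-C5 measures 1.57 Å (0.97).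

The point at 97% of that stretch is not the path's end: its energy stands 15.1 kcal/mol above the minimum at the product end of the path. The calculation gives the step a reaction energy between the minima at the two ends of the path, in electronic energy at B3LYP-D3(BJ)/def2-SVP in the gas phase that comes to -55.6 kcal/mol.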